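`[CH2:6]=[CH2:7].N#Cc1ccc([C:9](=[O:8])[O:5][OH:3])cc1`

C6 and C7 of `C=C` bear hydrogens and nothing else, and the double bond joins them. In `N#Cc1ccc([C:9](=[O:8])[O:5][OH:3])cc1`, O3 carries H3 and is bonded to O5. O5 sits on the carbonyl carbon C9, and C9 also holds O8 and a ring with a cyano group para to it. The step as drawn is `[CH2:6]=[CH2:7].N#Cc1ccc([C:9](=[O:8])[O:5][OH:3])cc1>>[CH2:6]1[CH2:7][O:3]1.N#Cc1ccc([C:9]([OH:8])=[O:5])cc1`. As drawn, from left to right, this step is an epoxidation of an alkene by a peracid (the Prilezhaev reaction). The drawing requires that C6-O3, C7-O3 and H3-O8 form, while O3-H3 and O3-O5 break. The drawn product `C1CO1` is a three-membered ring. In `N#Cc1ccc([C:9](=[O:5])[OH:8])cc1` the two oxygens on C9 have exchanged their roles: C9-O8 drops to a single bond, and O5-C9 rises to a double bond; in the three-membered ring, C6-C7 has dropped to a single bond.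

From these structures, the forecaster reasoned that the cyano group should weaken the peroxide bond and lower the barrier somewhat. It argued that the unactivated alkene would be a poor nucleophile, and that this should work the other way on the barrier. The forecaster reasoned that C7-O3 would change before O3-H3 and that O8 would take up H3 after the barrier. It judged that the transition state should be early because the new carbon-oxygen bonds should still be long and O3-O5 only partly broken. The forecaster concluded that the path would run in two stages, the arrival of O3 at the carbons and then the passage of H3 to O8.

Here, by bond order is meant the Wiberg bond order in the IAO basis. Unless something else is named, an energy here is an electronic energy at B3LYP-D3(BJ)/def2-SVP in the gas phase and a barrier is counted from the complex of the two partners. Along the path, the bonds to follow are C6-O3, C7-O3 and O3-O5. 27% into the stretch of the path in which the bonds change, the electronic energy at B3LYP-D3(BJ)/def2-SVP in the gas phase stands at 15.9 kcal/mol above the complex of the two partners; C6-O3 is 2.21 Å long (bond order 0.18), C7-O3 is 2.22 Å long (0.18), H3-O8 is 1.66 Å long (0.13), O3-H3 is 1.00 Å long (0.73), O3-O5 is 1.67 Å long (0.72).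

Where does the transition state lie? 44% of the stretch of the path in which the bonds change lies before the transition state.

How high is the barrier? The calculation gives a 26.9 kcal/mol barrier above the complex of the two partners, in electronic energy at ωB97M-V/def2-TZVP//B3LYP-D3(BJ)/def2-SVP in the gas phase. The path itself carries an 18.5 kcal/mol barrier above the complex of the two partners, in electronic energy at B3LYP-D3(BJ)/def2-SVP in the gas phase. The blind forecast of 15.0 kcal/mol for the barrier in electronic energy above the complex of the two partners at B3LYP-D3(BJ)/def2-SVP in the gas phase lies 3.5 kcal/mol under the calculated value. Concerning position, the blind forecast that the transition state would be early holds: judged by how far the bond changes have come at the transition state, 29% on average (under 40% early, over 60% late), the transition state is early; the per cent of the stretch says where it lies on the way, which is another measure.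

At the next point, O3-O5 and O3-H3 are the bonds to read. 49% into the stretch of the path in which the bonds change, the electronic energy at B3LYP-D3(BJ)/def2-SVP in the gas phase stands at 18.3 kcal/mol above the complex of the two partners; C6-O3 is 2.01 Å long (bond order 0.38), C7-O3 is 2.02 Å long (0.38), H3-O8 is 1.59 Å long (0.17), O3-H3 is 1.02 Å long (0.69), O3-O5 is 1.87 Å long (0.47). At 49% of that stretch the path is not yet at its end: the energy there lies 77.5 kcal/mol above the minimum at the product end of the path. The step as a whole has a -59.2 kcal/mol reaction energy between the minima at the two ends of the path, in electronic energy at B3LYP-D3(BJ)/def2-SVP in the gas phase.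

Do the bonds change together or one after the other? Along the path C6-O3 and C7-O3 change together. Along the path H3-O8 and O3-H3 change together. C7-O3 is half changed at 57% of the stretch of the path in which the bonds change, whereas O3-H3 is half changed at 85% of that stretch. The blind forecast that C7-O3 would change before O3-H3 along the path holds: along the path C7-O3 changes before O3-H3. The forecast that the path would run in two stages does not hold: the path runs in one stage.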